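Student: My notes give several barriers for one saddle point, so which one is the barrier?

Tutor: Each of them can be correct, and the drawing is the place to begin. Here is the step: `CS(=O)(=O)[N:1]=[N+:9]=[N-:6].C/[CH:5]=[CH:3]\C=O>>CS(=O)(=O)[N:1]1[N:9]=[N:6][C@@H:3](C=O)[C@H:5]1C`. On the azide, N1 carries the sulfonyl group, N9 stands in the middle and N6 is the end atom. On the alkene, C5 carries a methyl group and C3 carries the aldehyde group. N1 and N6 are the two azide atoms that gain a new bond, and C3 and C5 are the two alkene carbons that receive them. Two bonds form, N1-C5 and N6-C3, and a ring of five atoms closes, made of N1, N9, N6, C3 and C5. C5-C3 drops to a single bond, and N1-N9 drops to a single bond as well. The drawn product has a double bond between N9 and N6, and all three groups stay on their atoms.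

As drawn, from left to right, this step is a 1,3-dipolar cycloaddition of an azide to an alkene.

Now the open questions. How high is the climb to the saddle point? From which starting point is it counted? How much does the number depend on the level of theory, and on the medium around the molecules? Every value below belongs to one and the same saddle point, and what changes is the way of counting.

A convention comes first. The level is ωB97M-V/def2-TZVP//B3LYP-D3(BJ)/def2-SVP in the gas phase, the energies are given in electronic energy and a barrier is counted from the separated molecules, unless something else is named. With that settled, the calculation gives an 18.4 kcal/mol barrier in electronic energy above the separated molecules at ωB97M-V/def2-TZVP//B3LYP-D3(BJ)/def2-SVP in the gas phase for this step.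

That zero is one of two. For the same saddle point, the computed values include a 24.9 kcal/mol barrier in electronic energy above the complex of the two partners at ωB97M-V/def2-TZVP//B3LYP-D3(BJ)/def2-SVP in the gas phase.

How far apart do the two zeros lie at the level that produced the geometries? Counted from the complex of the two partners the barrier in electronic energy at B3LYP-D3(BJ)/def2-SVP in the gas phase is 10.0 kcal/mol higher than counted from the separated molecules. The depth of the complex is no sharp number here: in a double-zeta basis close partners borrow each other's basis functions, and that lowers both the complex and the transition state by a few kcal/mol against the separated molecules.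

Now the level of theory. Keeping the structures of the saddle point and of the minima on both sides as B3LYP-D3(BJ)/def2-SVP gave them, the barrier in electronic energy above the separated molecules in the gas phase is 11.5 kcal/mol at B3LYP-D3(BJ)/def2-SVP, 15.3 kcal/mol at M06-2X/6-31G(d), 11.6 kcal/mol at PBE0-D3(BJ)/def2-SVP and 18.4 kcal/mol at ωB97M-V/def2-TZVP. Measured against the geometry's own level, in electronic energy in the gas phase, the change from B3LYP-D3(BJ)/def2-SVP to M06-2X/6-31G(d)//B3LYP-D3(BJ)/def2-SVP raises the barrier, counted from the separated molecules, by 3.8 kcal/mol. In the second comparison, in electronic energy in the gas phase, the change from B3LYP-D3(BJ)/def2-SVP to PBE0-D3(BJ)/def2-SVP//B3LYP-D3(BJ)/def2-SVP moves the barrier, counted from the separated molecules, by 0.1 kcal/mol: the two values count as about the same.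

The medium comes last, and here two continuum models enter for each of two solvents. For the first solvent, at B3LYP-D3(BJ)/def2-SVP, in electronic energy, a conductor-like polarizable continuum model of acetonitrile in place of the gas phase raises the barrier, counted from the separated molecules, by 2.9 kcal/mol, and at B3LYP-D3(BJ)/def2-SVP, in electronic energy, the SMD (solvation model based on density) continuum model of acetonitrile in place of the gas phase raises the barrier, counted from the separated molecules, by 1.3 kcal/mol. For the second solvent, at B3LYP-D3(BJ)/def2-SVP, in electronic energy, a conductor-like polarizable continuum model of toluene in place of the gas phase raises the barrier, counted from the separated molecules, by 1.6 kcal/mol, and at B3LYP-D3(BJ)/def2-SVP, in electronic energy, the SMD (solvation model based on density) continuum model of toluene in place of the gas phase moves the barrier, counted from the separated molecules, by 0.5 kcal/mol: the two values count as about the same.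

Where does the step lead? The path ends with a reaction energy of -12.0 kcal/mol in electronic energy between the minima at the two ends of the path at B3LYP-D3(BJ)/def2-SVP in the gas phase. The same path has a reaction energy of -19.3 kcal/mol in electronic energy between the minima at the two ends of the path at ωB97M-V/def2-TZVP//B3LYP-D3(BJ)/def2-SVP in the gas phase.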